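We have one bond to make in `COC(OC)[C:7]#[N+:6][N-:5]/[CH:8]=[N:9]/C>>COC(OC)[c:7]1[n:9](C)[cH:8][n:5][n:6]1`, and that is C7-N9. No bond is drawn as breaking outright. As drawn, from left to right, this step is a ring closure of an N-imidoyl nitrile imine to a 4H-1,2,4-triazole.

Let us walk along the chain. C7 carries the carbon with the two methoxy groups and is triple-bonded to N6. N6 is joined to N5, N5 is joined to C8, and C8 is double-bonded to N9, which bears the methyl group. As drawn, N6 holds the positive formal charge and N5 the negative one. The ring of the product has five atoms. In that ring, C7-N6 drops to a double bond, N5-C8 rises to a double bond and C8-N9 drops to a single bond.

So what do we ask? How far apart are C7 and N9 at the saddle point, and do C7-N6, N5-C8 and C8-N9 keep pace with the new bond?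

Take the distance. The optimised structure has a C7-N9 distance of 2.44 Å at the transition state, to be set beside a C7-N9 distance of 1.37 Å at the product end of the path. For what comes next, charges are IAO charges and bond orders are Wiberg bond orders in the IAO basis, at B3LYP-D3(BJ)/def2-SVP. C7-N9 stands at 12% of its change in bond order at the transition state, and we read C7-N9 with a bond order of 0.21. What about the other three bonds? In the calculation we find C7-N6 with a bond order of 2.22, N5-C8 with a bond order of 1.18 and C8-N9 with a bond order of 1.75. This is an early transition state, and along the path the bonds change in one stage.

Does charge pass between the two ends on the way up? Here C7 has 0.02 e on C7 at the reactant end of the path and 0.09 e on C7 at the transition state. N9 has -0.33 e on N9 at the reactant end of the path and -0.32 e on N9 at the transition state.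

Now for the height of the pass. To fix terms, unless something else is named, an energy here is an electronic energy at ωB97M-V/def2-TZVP on geometries from B3LYP-D3(BJ)/def2-SVP in the gas phase and a barrier is counted from the reactant at its lowest located minimum. The calculation gives a 5.2 kcal/mol barrier above the reactant at its lowest located minimum, in electronic energy at ωB97M-V/def2-TZVP//B3LYP-D3(BJ)/def2-SVP in the gas phase. Where does the step end? Computed, the closure of the ring comes with a reaction energy of -67.3 kcal/mol between the reactant and the product, each at its lowest located minimum, in electronic energy at ωB97M-V/def2-TZVP//B3LYP-D3(BJ)/def2-SVP in the gas phase.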